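I start with the bonds. In `CC(=O)/[C:8](C)=[S+:5]/[O-:7].FC(F)(F)[C:2]#[CH:4]>>CC(=O)[C@:8]1(C)[S:5][O:7][C:2](C(F)(F)F)=[CH:4]1`, C8-C4 and O7-C2 are the two new bonds, and nothing is drawn as breaking outright. C8 is the carbon bonded to S5, and it carries a methyl group and an acetyl group. C4 is the alkyne carbon with the hydrogen, and C2 bears the trifluoromethyl group. So C8 joins the hydrogen-bearing end of the alkyne, and O7 joins the end with the trifluoromethyl group. C8-S5 drops to a single bond. C4-C2 is drawn triple on the left and double on the right. S5 and O7 carry formal charges on the left and none on the right. The product is a five-membered ring made of C8, S5, O7, C2 and C4.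

As drawn, from left to right, this step is a 1,3-dipolar cycloaddition of a sulfine (a thiocarbonyl oxide) to an alkyne. This sulfine has two forms, and this step starts from the one with the larger group on carbon across from the oxygen; its barrier and reaction energy count from that form alone.

I have three questions now. How high is the saddle point on this path? Does that height stay put when the same structures go to other levels of theory? And where does the step end? I take them in that order.

Before any energy, I pin down the terms: unless something else is named, an energy here is an electronic energy at ωB97M-V/def2-TZVP on geometries from B3LYP-D3(BJ)/def2-SVP in the gas phase and a barrier is counted from the separated molecules. At the saddle point, the reacting atoms form a ring of five atoms, and the acetyl carbonyl group is s-trans to the reacting C8-S5 double bond. The calculation gives a barrier of 22.8 kcal/mol above the separated molecules, in electronic energy at ωB97M-V/def2-TZVP//B3LYP-D3(BJ)/def2-SVP in the gas phase.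

Now I hold the geometries fixed and change only the method behind the energy. Side by side, the barrier in electronic energy above the separated molecules in the gas phase, always with the saddle point and the minima on both sides as optimised at B3LYP-D3(BJ)/def2-SVP, comes to 13.5 kcal/mol at B3LYP-D3(BJ)/def2-SVP, 21.0 kcal/mol at B3LYP/6-31G(d), 17.3 kcal/mol at M06-2X/6-311+G(d,p), 20.5 kcal/mol at ωB97X-D/6-311+G(d,p) and 22.8 kcal/mol at ωB97M-V/def2-TZVP. I measure each shift from the level that produced the geometries, and I go one at a time. Going from B3LYP-D3(BJ)/def2-SVP to B3LYP/6-31G(d)//B3LYP-D3(BJ)/def2-SVP, in electronic energy in the gas phase, raises the barrier, counted from the separated molecules, by 7.5 kcal/mol. For the next method, going from B3LYP-D3(BJ)/def2-SVP to M06-2X/6-311+G(d,p)//B3LYP-D3(BJ)/def2-SVP, in electronic energy in the gas phase, raises the barrier, counted from the separated molecules, by 3.8 kcal/mol. Then, going from B3LYP-D3(BJ)/def2-SVP to ωB97X-D/6-311+G(d,p)//B3LYP-D3(BJ)/def2-SVP, in electronic energy in the gas phase, raises the barrier, counted from the separated molecules, by 7.0 kcal/mol.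

That leaves the far end of the path, the ring product. I read two numbers there.

The step has a reaction energy that comes to -50.0 kcal/mol between the minima at the two ends of the path, in electronic energy at ωB97M-V/def2-TZVP//B3LYP-D3(BJ)/def2-SVP in the gas phase. The path also has a reaction energy that comes to -57.8 kcal/mol between the minima at the two ends of the path, in electronic energy at B3LYP-D3(BJ)/def2-SVP in the gas phase.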